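In `C[C:3]1(C)[C:9](=O)[CH:6]=[C:5]1Cl>>C[C:3](C)=[C:5](Cl)[CH:6]=[C:9]=O` no pair of atoms that starts out unbonded has to be joined, and the one bond that has to be broken is C9-C3; three other bonds, C9-C6, C5-C3 and C6-C5, change their order. The step drawn here, read from left to right, is an electrocyclic ring opening of a cyclobutenone to a vinylketene.

The reactant has a four-membered carbon ring made up of C3, C9, C6 and C5. C3 is the saturated ring atom: it bears two methyl groups, carries no hydrogen, and is joined to C9 and C5. C9 is the carbonyl carbon, with its oxygen attached by a double bond and C6 as its second ring neighbour. C6 bears the one hydrogen on the ring and is joined to C5 by the ring's double bond. C5 bears the chlorine and is joined to C3 by a single bond. The ring bond across from C6-C5 is C9-C3, and it links the carbonyl carbon to the carbon that bears the methyl groups. Once C9-C3 is broken, the ring is gone and the four carbons form an open chain. C6-C5 drops to a single bond. C9-C6 rises to a double bond, and C5-C3 rises to a double bond. New in the product are the double bond from C9 to C6, beside the one to oxygen that C9 already held, with no other substituent on that atom, and the double bond from C5, which bears the chlorine, to C3, which bears both methyl groups.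

Geometries from B3LYP-D3(BJ)/def2-SVP; on them electronic energies in the gas phase, barriers from the minimum at the reactant end of the path. From B3LYP/def2-SVP to B3LYP-D3(BJ)/def2-SVP this step's barrier goes from 25.9 kcal/mol to 25.5 kcal/mol: by -0.4 kcal/mol. Of its class 91 steps are computed alike: for them that move has a median of -0.6 kcal/mol, and eight of ten lie between -1.0 kcal/mol and -0.3 kcal/mol: this step lies inside that span. For a next step of this class computed alike: add the class's median to the barrier at B3LYP/def2-SVP and allow for 0.4 kcal/mol: so near the sum came to the barrier at B3LYP-D3(BJ)/def2-SVP in eight of ten or more of these steps. For this step too the sum came within the allowance: 25.3 kcal/mol, 0.2 kcal/mol from its barrier at B3LYP-D3(BJ)/def2-SVP.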